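I start with what the drawing gives me. The azide `[N-:6]=[N+:4]=[N:9]c1ccccc1Cl` has three nitrogens in a row. N9 carries a chlorophenyl ring, and the chlorine sits on the ring carbon next to the one bonded to N9. N4 stands in the middle with a formal plus charge. N6 is the bare end, with a formal minus charge. Now the alkene `[CH2:1]=[C:8](C)[N+](=O)[O-]`. C8 carries a nitro group and a methyl group. C1 is a plain methylene end.

So two nitrogen ends meet two carbon ends, and I see two pairings. One pairing is this: `Clc1ccccc1[N:9]=[N+:4]=[N-:6].C[C:8]([N+](=O)[O-])=[CH2:1]>>C[C@:8]1([N+](=O)[O-])[N:9](c2ccccc2Cl)[N:4]=[N:6][CH2:1]1`. Here N9-C8 forms and N6-C1 forms. I call it by its name, the substituted carbon at substituted nitrogen path. The other pairing is this: `Clc1ccccc1[N:9]=[N+:4]=[N-:6].C[C:8]([N+](=O)[O-])=[CH2:1]>>C[C@:8]1([N+](=O)[O-])[N:6]=[N:4][N:9](c2ccccc2Cl)[CH2:1]1`. Here N9-C1 forms and N6-C8 forms. That is the substituted carbon at terminal nitrogen path. Each product is a ring of five atoms, three nitrogens and two carbons.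

From the structures the forecaster mistook N6 for the nucleophilic end, which in an azide is the substituted nitrogen, here N9. The forecaster reasoned that the negative charge of the dipole would sit on N6, but that is only the formal charge as drawn, and N9 is probably the more negative end. The forecaster mistakenly thought that N9 should be the electrophilic end, which is in fact N6. The forecaster thought that the nitro group would polarise the alkene and would leave C1 as the carbon that accepts a nucleophile. From that mistaken picture of the azide, the forecaster argued that the contact of N6 with C1 should be the controlling one. On the same mistaken premise, the forecaster judged that the opposite pairing would mismatch the charge transfer and would push its barrier up. The forecaster expected that the substituted carbon at substituted nitrogen path would have the lower barrier.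

Energies enter here: unless something else is named, an energy here is an electronic energy at ωB97M-V/def2-TZVP on geometries from B3LYP-D3(BJ)/def2-SVP in the gas phase, and a barrier is counted from the separated molecules. On the two barriers: the blind forecast that the substituted carbon at substituted nitrogen path would have the lower barrier does not hold: the barrier in electronic energy above the separated molecules at ωB97M-V/def2-TZVP//B3LYP-D3(BJ)/def2-SVP in the gas phase on the substituted carbon at substituted nitrogen path, 14.8 kcal/mol, and that on the substituted carbon at terminal nitrogen path, 15.2 kcal/mol, are about the same.

I move on to the saddle points. The reacting atoms form a ring of five atoms in each. One convention comes before I go on: by bond order is meant the Wiberg bond order in the IAO basis, by charge the IAO charge, at B3LYP-D3(BJ)/def2-SVP. I take the new bonds of one path. N9-C8 at the transition state of the substituted carbon at substituted nitrogen path, 2.17 Å, is longer than N6-C1, 2.00 Å. Now the same question for the other path. N6-C8 at the transition state of the substituted carbon at terminal nitrogen path, 2.19 Å, is longer than N9-C1, 2.04 Å. How far along are these structures? The transition state is early in both paths.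

Charges next, and I keep them in pairs. On the two alkene carbons I find 0.08 e on C8 at the transition state of the substituted carbon at substituted nitrogen path and -0.27 e on C1. The other pairing has -0.23 e on C1 at the transition state of the substituted carbon at terminal nitrogen path and 0.03 e on C8. Then the bare nitrogen end. The charge on N6 at the transition state of the substituted carbon at substituted nitrogen path, -0.13 e, and that at the transition state of the substituted carbon at terminal nitrogen path, -0.13 e, are about the same.

Now I set the two barriers side by side: the barrier in electronic energy above the separated molecules at ωB97M-V/def2-TZVP//B3LYP-D3(BJ)/def2-SVP in the gas phase of the substituted carbon at terminal nitrogen path and that of the substituted carbon at substituted nitrogen path lie 0.4 kcal/mol apart, which counts as about the same. I commit to the plain statement: the substituted carbon at substituted nitrogen path and the substituted carbon at terminal nitrogen path lie too close to name a winner.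

What of the two products? The reaction energy in electronic energy between the separate, relaxed molecules of the two sides at ωB97M-V/def2-TZVP//B3LYP-D3(BJ)/def2-SVP in the gas phase on the substituted carbon at terminal nitrogen path, -31.4 kcal/mol, is higher than that on the substituted carbon at substituted nitrogen path, -32.7 kcal/mol.

How far does the gap hang on the method? The barrier in electronic energy above the separated molecules at B3LYP-D3(BJ)/def2-SVP in the gas phase on the substituted carbon at terminal nitrogen path, 10.7 kcal/mol, is higher than that on the substituted carbon at substituted nitrogen path, 8.9 kcal/mol.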